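In `N#CC/[CH:2]=[S+:7]/[O-:5]`, C2 carries one hydrogen and a cyanomethyl group, and a double bond joins it to S7, which bears a formal positive charge and is bonded to O5, which bears a formal negative charge. A methylene carbon stands between C2 and the cyano group, so the cyano group is bonded to no reacting atom. In `C[C:1]#[C:3]Br`, C1 carries a methyl group, C3 carries a bromine atom, and a triple bond joins the two carbons. The whole reaction, with its labels, is `N#CC/[CH:2]=[S+:7]/[O-:5].C[C:1]#[C:3]Br>>C[C:1]1=[C:3](Br)[O:5][S:7][C@H:2]1CC#N`. The step drawn here, read from left to right, is a 1,3-dipolar cycloaddition of a sulfine (a thiocarbonyl oxide) to an alkyne. In the sulfine, the chain of three reacting atoms runs from C2 through S7 to O5, so C2 and O5 are its two ends. The alkyne contributes C1 and C3. Two bonds form: C2-C1 joins the carbon end of the chain to the methyl-bearing alkyne carbon, and O5-C3 joins the oxygen end to the bromine-bearing alkyne carbon. C2-S7 drops to a single bond, and C1-C3 drops to a double bond. S7-O5 is drawn as a single bond on both sides of the arrow. The new feature of the product, `C[C:1]1=[C:3](Br)[O:5][S:7][C@H:2]1CC#N`, is a five-membered ring made up of C1, C3, O5, S7 and C2. In this ring, C1 keeps the methyl group and C3 keeps the bromine atom, and S7 and O5 carry no formal charge. C2 bears the hydrogen and the cyanomethyl group and is drawn as a stereocentre. Counted from the separated molecules: electronic energies, gas phase, geometries from B3LYP-D3(BJ)/def2-SVP throughout. This step's barrier reads 22.1 kcal/mol at B3LYP/def2-SVP and 13.2 kcal/mol at B3LYP-D3(BJ)/def2-SVP, a move by -8.9 kcal/mol. That move has a median of -8.9 kcal/mol in its class (571 steps computed alike) and runs from -10.7 kcal/mol to -6.8 kcal/mol in eight of ten: this step lies inside that span. In eight of ten or more of these steps the class's median, added to the barrier at B3LYP/def2-SVP, gave the barrier at B3LYP-D3(BJ)/def2-SVP to within 2.1 kcal/mol: on a next step of the class computed alike allow for that much. For this step the sum is 13.2 kcal/mol and the barrier at B3LYP-D3(BJ)/def2-SVP 13.2 kcal/mol: 0.0 kcal/mol apart, within the allowance; with nothing added the two barriers lie 8.9 kcal/mol apart; this step is itself among the 571 steps counted. The def2-SVP basis is too small for the bonds of oxidised sulfur. With the geometries unchanged, a better level, ωB97M-V/def2-TZVP, gives this step a barrier of 23.5 kcal/mol.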